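Look at the groups on the reacting atoms in this reaction: `COC(=O)C[C:5]#[N+:3][S-:4].CC(C)(C)[C:1]#[CH:8]>>COC(=O)C[c:5]1[n:3][s:4][c:1](C(C)(C)C)[cH:8]1`. The step drawn here, read from left to right, is a 1,3-dipolar cycloaddition of a nitrile sulfide to an alkyne.

What does the left side hold? The nitrile sulfide has a chain of three atoms, C5, N3 and S4. C5 is triple-bonded to N3, which bears the formal plus charge, and S4, the end of the chain, bears the formal minus charge. What sits on C5? A methylene carbon, and that carbon carries a methyl ester group. The second molecule is an alkyne with a triple bond between C1 and C8. C1 carries a tert-butyl group, and C8, the end of the alkyne, carries one hydrogen.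

And the right side? You find one neutral molecule, with no formal charges, and it holds a five-membered ring. Which bonds are new? Two bonds form, and you can read the orientation off them: C5-C8 joins the hydrogen-bearing carbon to the carbon with the ester chain, and S4-C1 joins sulfur to the carbon with the tert-butyl group. Which bonds are gone? No atom pair comes apart: the carbon-nitrogen triple bond and the carbon-carbon triple bond of the left side are triple no more, and both pairs of atoms stay joined in the ring.

Only the level of the energy changes: the geometries are those of B3LYP-D3(BJ)/def2-SVP; a reaction energy is the difference between the separate, relaxed molecules of the two sides; the energies are electronic, in the gas phase. The reaction energy of this step is -84.5 kcal/mol at B3LYP-D3(BJ)/def2-SVP, -89.0 kcal/mol at ωB97M-V/def2-TZVP: the reaction energy shifts by -4.5 kcal/mol. Over 396 counted steps of this class, the same change of level shifts the reaction energy by -6.5 kcal/mol in the median, by -8.3 kcal/mol to -4.7 kcal/mol in eight of ten; among those counted, this step lies over that span. Given a further step of the class, the reaction energy at ωB97M-V/def2-TZVP is estimated as the one at B3LYP-D3(BJ)/def2-SVP less 6.5 kcal/mol, with a margin of 1.8 kcal/mol, that span's farthest reach from its median; the margin tells how well the one level can stand in for the other in this class, not how accurate either is. On this step: -84.5 kcal/mol less 6.5 kcal/mol gives -91.0 kcal/mol, against -89.0 kcal/mol at ωB97M-V/def2-TZVP; 2.0 kcal/mol apart, outside the margin.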